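`C[C:4]1=[C:9](C)[N:8](c2ccccc2)[C:6](=[O:7])[C:2]1=O`

The reactant is a five-membered ring in which N8 carries a phenyl group and is bonded to C6, the carbon of a ring carbonyl group with O7. C6 is bonded to C2, which carries a second carbonyl oxygen, so the two carbonyl groups stand side by side. C4 and C9 each carry a methyl group and share the ring double bond, and C9 closes the ring at N8. The reaction as drawn is `C[C:4]1=[C:9](C)[N:8](c2ccccc2)[C:6](=[O:7])[C:2]1=O>>C[C:4](/[C:9](C)=[N:8]/c1ccccc1)=[C:2]=O.[C-:6]#[O+:7]`. The step drawn here, read from left to right, is a loss of carbon monoxide from a pyrrole-2,3-dione to an imidoylketene. The ring bonds N8-C6 and C6-C2 break, and C6 departs with O7 as carbon monoxide. In the open chain, N8-C9 rises to a double bond, C2-C4 rises to a double bond and C4-C9 drops to a single bond.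

From the structures one would expect a fairly strong amide carbon-nitrogen bond and a carbon-carbon single bond to be traded for the extra bond order of free carbon monoxide and the new ketene and imine double bonds. The forecaster judged that this ring would need heating to lose carbon monoxide. The forecaster reasoned that entropy and not enthalpy would drive the loss, and it expected a modestly uphill electronic reaction energy.

For actual energies a convention is needed: the level is ωB97M-V/def2-TZVP//B3LYP-D3(BJ)/def2-SVP in the gas phase and the energies are given in electronic energy, unless something else is named; a barrier is counted from the minimum at the reactant end of the path. The step has a barrier in electronic energy above the minimum at the reactant end of the path at ωB97M-V/def2-TZVP//B3LYP-D3(BJ)/def2-SVP in the gas phase that comes to 43.8 kcal/mol. The blind forecast of 34.0 kcal/mol for the barrier in electronic energy above the minimum at the reactant end of the path at ωB97M-V/def2-TZVP//B3LYP-D3(BJ)/def2-SVP in the gas phase came out 9.8 kcal/mol too low.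

The kind of energy comes next, and the structures stay the same. Adding the vibrational zero point leads to a barrier in electronic energy with zero-point energy above the minimum at the reactant end of the path at ωB97M-V/def2-TZVP//B3LYP-D3(BJ)/def2-SVP in the gas phase that comes to 40.9 kcal/mol. The enthalpy gives a barrier in enthalpy above the minimum at the reactant end of the path at ωB97M-V/def2-TZVP//B3LYP-D3(BJ)/def2-SVP in the gas phase that comes to 41.4 kcal/mol. The harmonic free energy gives a barrier in free energy (harmonic, 1 atm) above the minimum at the reactant end of the path at ωB97M-V/def2-TZVP//B3LYP-D3(BJ)/def2-SVP in the gas phase that comes to 40.1 kcal/mol. Treating the low modes separately yields a barrier in free energy (low modes after Grimme, 1 atm) above the minimum at the reactant end of the path at ωB97M-V/def2-TZVP//B3LYP-D3(BJ)/def2-SVP in the gas phase that comes to 40.2 kcal/mol. The standard state of a free energy is the fixed concentration to which each dissolved species is referred, the same for every species in the equation. On that footing the harmonic treatment gives a barrier in free energy (harmonic, 1 M) above the minimum at the reactant end of the path at ωB97M-V/def2-TZVP//B3LYP-D3(BJ)/def2-SVP in the gas phase that comes to 40.1 kcal/mol. The corresponding treatment of the low modes gives a barrier in free energy (low modes after Grimme, 1 M) above the minimum at the reactant end of the path at ωB97M-V/def2-TZVP//B3LYP-D3(BJ)/def2-SVP in the gas phase that comes to 40.2 kcal/mol.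

The method can change as well, while the structures stay put. With the saddle point and the minima on both sides kept as optimised at B3LYP-D3(BJ)/def2-SVP, the barrier in electronic energy above the minimum at the reactant end of the path in the gas phase comes to 45.4 kcal/mol at B3LYP-D3(BJ)/def2-SVP, 43.1 kcal/mol at B3LYP/6-31G(d), 43.2 kcal/mol at M06-2X/def2-TZVP, 47.2 kcal/mol at ωB97X-D/6-311+G(d,p) and 43.8 kcal/mol at ωB97M-V/def2-TZVP. Set against the level of the geometry, in electronic energy in the gas phase, the change from B3LYP-D3(BJ)/def2-SVP to B3LYP/6-31G(d)//B3LYP-D3(BJ)/def2-SVP lowers the barrier, counted from the minimum at the reactant end of the path, by 2.3 kcal/mol. In the same comparison, in electronic energy in the gas phase, the change from B3LYP-D3(BJ)/def2-SVP to M06-2X/def2-TZVP//B3LYP-D3(BJ)/def2-SVP lowers the barrier, counted from the minimum at the reactant end of the path, by 2.2 kcal/mol. In electronic energy in the gas phase, the change from B3LYP-D3(BJ)/def2-SVP to ωB97X-D/6-311+G(d,p)//B3LYP-D3(BJ)/def2-SVP raises the barrier, counted from the minimum at the reactant end of the path, by 1.8 kcal/mol.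

The step leads to the imidoylketene and free carbon monoxide. The geometry's level gives a 36.0 kcal/mol reaction energy in electronic energy between the minima at the two ends of the path at B3LYP-D3(BJ)/def2-SVP in the gas phase. The step has a 27.9 kcal/mol reaction energy in electronic energy between the minima at the two ends of the path at ωB97M-V/def2-TZVP//B3LYP-D3(BJ)/def2-SVP in the gas phase. The blind forecast of 8.0 kcal/mol for the reaction energy in electronic energy between the minima at the two ends of the path at ωB97M-V/def2-TZVP//B3LYP-D3(BJ)/def2-SVP in the gas phase came out 19.9 kcal/mol too low.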